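`[H]/[N:6]=[C:2](\C)CC.C/[CH:4]=[N:5]/[H]`

Six atoms make up the ring in which everything happens here: C2, N6, H5, N5, C4 and H4. They come from two imines. One is `[H]/[N:6]=[C:2](\C)CC`, with a methyl and an ethyl group on the imine carbon C2 and one hydrogen on N6. The other is `C/[CH:4]=[N:5]/[H]`, with a methyl group and the hydrogen H4 on C4 and the hydrogen H5 on N5. The products are the amine `CC[CH:2](C)[NH2:6]` and the nitrile `C[C:4]#[N:5]`.

Reading the drawn structures, two hydrogens change owner. C4-H4 breaks and C2-H4 forms, which moves H4 from carbon to carbon. N5-H5 breaks and H5-N6 forms, which moves H5 from nitrogen to nitrogen. Inside the partners, C2-N6 drops to a single bond, C4-N5 rises to a triple bond, and the aldimine that gives up both hydrogens ends as the nitrile.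

Three things are open. Do the two hydrogens travel in one go, or is there a pause between them? Where on the way does the top of the hill lie? And how high is that hill?

Two conventions are needed for what comes next: by bond order is meant the Wiberg bond order in the IAO basis, by charge the IAO charge, and unless something else is named, an energy here is an electronic energy at B3LYP-D3(BJ)/def2-SVP in the gas phase, and a barrier is counted from the complex of the two partners.

The place to begin is the reactant end of the path, with an eye on the distance of each hydrogen from its old and its new atom: 2% into the stretch of the path in which the bonds change, the electronic energy at B3LYP-D3(BJ)/def2-SVP in the gas phase stands at 12.2 kcal/mol above the complex of the two partners; C2-H4 is 1.92 Å long (bond order 0.05), H5-N6 is 1.73 Å long (0.11), C4-H4 is 1.12 Å long (0.87), N5-H5 is 1.05 Å long (0.80).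

On the manner of the transfer, along the path the bonds change in one stage. As for the location of the top, the transition state lies at 44% of the stretch of the path in which the bonds change, and judged by how far the bond changes have come, the transition state is central.

How do the two hydrogens compare at that point? For the pair of bonds that H5 takes part in, N5-H5 and H5-N6 are about equally far along at the transition state. For the pair that H4 takes part in, C4-H4 and C2-H4 are about equally far along at the transition state. Between the two transfers, at the transition state, C2-H4 is less advanced than H5-N6, and N5-H5 is further along than C4-H4 at the transition state.

Now the height. The calculation puts the saddle point at a barrier of 30.8 kcal/mol in electronic energy above the complex of the two partners at B3LYP-D3(BJ)/def2-SVP in the gas phase. On the same geometries the second method returns a barrier of 38.1 kcal/mol in electronic energy above the complex of the two partners at ωB97M-V/def2-TZVP//B3LYP-D3(BJ)/def2-SVP in the gas phase.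

What remains is the product end, where the same four distances tell which atom holds each hydrogen, and the energy tells where the amine and the nitrile stand while still side by side: 98% into the stretch of the path in which the bonds change, the electronic energy at B3LYP-D3(BJ)/def2-SVP in the gas phase stands at 6.1 kcal/mol above the complex of the two partners; C2-H4 is 1.14 Å long (bond order 0.86), H5-N6 is 1.02 Å long (0.87), C4-H4 is 1.88 Å long (0.06), N5-H5 is 1.93 Å long (0.05).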